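Between the two sides of `CC(C)[C@@H:2]1[CH2:6][CH:7]=[N:9]1>>CC(C)/[CH:2]=[N:9]\[CH:7]=[CH2:6]`, the C6-C2 bond has to break, and no new bond forms. The other three ring bonds stay in place and change their order: C6-C7 rises to a double bond, N9-C2 rises to a double bond, and C7-N9 drops to a single bond. As drawn, from left to right, this step is a four-electron ring opening of a 1-azetine.

Which groups sit on the reacting atoms? The reactant is a four-membered ring. C2 carries the isopropyl group and one hydrogen, C6 is a methylene carbon, and C7 carries one hydrogen. The product is an open chain, with C2 joined to N9, N9 to C7, and C7 to C6.

Three questions are open. How far has C6-C2 opened at the transition state, how far have the other three bonds moved, and does charge collect at either end of the breaking bond? In what comes next, the bond orders are of Wiberg's kind, in the IAO basis and the charges are IAO charges, at B3LYP-D3(BJ)/def2-SVP.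

Take the breaking bond. The path starts from a C6-C2 distance of 1.56 Å at the reactant end of the path and passes through a C6-C2 distance of 2.16 Å at the transition state. This structure is a true saddle point, with a single imaginary frequency of 670i cm-1.

How far has that bond travelled in terms of its order? The calculation has C6-C2 with a bond order of 0.55 at the transition state, and C6-C2 has covered 46% of the way to its product bond order.

What of the remaining ring bonds? They come out as C6-C7 with a bond order of 1.35, N9-C2 with a bond order of 1.34 and C7-N9 with a bond order of 1.58.

Does charge collect at the ends of the breaking bond? The calculation places -0.29 e on C6 at the reactant end of the path and -0.37 e on C6 at the transition state. The other end of the bond has 0.02 e on C2 at the reactant end of the path and 0.06 e on C2 at the transition state.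

Where does this structure stand between reactant and product? This is a central transition state. And what is the course of the path between the two ends? The path runs in one stage.

How high is the pass, and where does the step end? For the energies, what follows is electronic energy with zero-point energy at ωB97M-V/def2-TZVP on geometries from B3LYP-D3(BJ)/def2-SVP in the gas phase wherever nothing else is named, with each barrier counted from the reactant at its lowest located minimum. Crossing the saddle point costs a barrier of 38.5 kcal/mol in electronic energy with zero-point energy above the reactant at its lowest located minimum at ωB97M-V/def2-TZVP//B3LYP-D3(BJ)/def2-SVP in the gas phase. The step ends at `C=C/N=C\C(C)C` with a -2.4 kcal/mol reaction energy in electronic energy with zero-point energy between the separate, relaxed molecules of the two sides at ωB97M-V/def2-TZVP//B3LYP-D3(BJ)/def2-SVP in the gas phase.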